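Notes for later. The first reaction is `O=[CH:3]/[CH:1]=[CH:7]\[NH2:12]>>[CH:1]#[CH:7].O=[CH:3][NH2:12]`. The second reaction is `Oc1[nH][cH:6][c:8]([NH2:10])[n:4]1>>OC1=[N+:4]=[C-:8][C@H:6]([NH2:10])N1`. Do the two barriers keep their order and their distance from each other on the way from electronic energy to free energy?

Start with the first reaction. The reactant `O=[CH:3]/[CH:1]=[CH:7]\[NH2:12]` is an open chain of three carbons with an aldehyde at one end and an amino group at the other. C3 is the aldehyde carbon and carries the oxygen and one hydrogen. C1 is joined to C3, C7 is joined to C1, and the amino nitrogen N12 hangs on C7. The double bond between C1 and C7 is drawn with the aldehyde and the amino group on the same side. What has to happen to reach `[CH:1]#[CH:7]` and `O=[CH:3][NH2:12]`? N12-C3 forms, which puts the nitrogen directly on the aldehyde carbon. C3-C1 breaks and N12-C7 breaks, which leaves C1 and C7 with no tie to either end group. C1 and C7 keep one hydrogen each, and C7-C1, drawn double in the reactant, is drawn triple in the product. That product is acetylene. The other product, with oxygen, hydrogen and amino group all on C3, is formamide. At the transition state the reacting atoms C3, C1, C7 and N12 form a ring of four atoms.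

Now the second reaction. The reactant is a five-membered ring of three carbons and two nitrogens, with a hydroxy group and an amino group on it. In `Oc1[nH][cH:6][c:8]([NH2:10])[n:4]1` the hydroxy carbon lies between the two ring nitrogens, one of which bears a hydrogen while the other is N4. C6 is the ring carbon with a hydrogen, joined to the hydrogen-bearing nitrogen. C8 is joined to C6 and to N4 and carries the amino nitrogen N10. N10-C6 forms and N10-C8 breaks: the amino group moves over to the neighbouring ring carbon. C8-C6 drops to a single bond, and C8-N4 rises to a double bond. In the product `OC1=[N+:4]=[C-:8][C@H:6]([NH2:10])N1` C6 has four single bonds, to hydrogen, to N10, to C8 and to the ring nitrogen, and it is drawn as a stereocentre. C8 has no substituent left and is drawn with a formal negative charge. N4 is drawn with a formal positive charge and a double bond on either side. The ring of the molecule is still there at the end. At the transition state N10, C6 and C8 form a ring of three atoms, and the changing bond C8-N4 lies outside it.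

Alike, read off the drawings: each reaction starts from one neutral molecule with a primary amino group on an unsaturated carbon, and in each that nitrogen lets go of its carbon and binds to another carbon. Each molecule also has an oxygen on carbon. Not alike: a chain in one case, a ring in the other. In the chain the nitrogen skips one carbon on its way; in the ring it goes to the carbon next door. In the first reaction one bond forms and two break, one of them a carbon-carbon bond; in the second reaction one forms and one breaks, and no carbon-carbon bond is cut. The first reaction ends in two molecules drawn with no formal charges, the second reaction in one ring drawn with a pair of them. Sorted by molecule count and by hydrogen, the first reaction turns one molecule into two, the second reaction one into one; in neither is a hydrogen among the atoms whose bonds form or break.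

Now the energies.

The level is ωB97M-V/def2-TZVP on geometries from B3LYP-D3(BJ)/def2-SVP in the gas phase throughout; each barrier is counted from the minimum at the reactant end of the path. Temperature 298.15 K; zero-point and thermal terms from the frequencies at B3LYP-D3(BJ)/def2-SVP. The barrier of the first reaction, kind by kind, in kcal/mol: 88.7 (electronic energy), 85.3 (with zero-point energy), 85.7 (enthalpy), 84.7 (free energy, harmonic, 1 atm), 84.7 (free energy, low modes after Grimme, 1 M). From electronic energy to free energy, the second reaction's barrier in kcal/mol reads 86.1, 84.3 (zero-point energy added), 83.9 (enthalpy), 84.7 (free energy, harmonic, 1 atm), 84.7 (free energy, low modes after Grimme, 1 M).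

What does zero-point energy do to each barrier? In the calculation, zero-point energy shifts the first reaction's barrier by -3.4 kcal/mol and the second reaction's by -1.8 kcal/mol; 1.6 kcal/mol lies between the two steps, and the lower one is the first reaction's. And the step from enthalpy to free energy? Here going from enthalpy to free energy (harmonic, 1 atm) moves the second reaction's barrier by +0.8 kcal/mol and the first reaction's by -1.0 kcal/mol: the second reaction's step is the higher by 1.8 kcal/mol. How does each zero-point step sit among computed reactions of its own kind? For the one, among the 1,588 computed reactions in which one molecule ends as more the zero-point step has a median of -4.2 kcal/mol and its first and last tenth at -6.1 kcal/mol and -2.3 kcal/mol: the first reaction's, -3.4 kcal/mol, lies between these two tenths. For the other, the second reaction's zero-point step, -1.8 kcal/mol, lies between the first and the last tenth of the 5,363 computed reactions in which one molecule stays one: median -2.2 kcal/mol, first and last tenth -3.9 kcal/mol and -0.9 kcal/mol. What about the change of standard state?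

Moving the standard state from 1 atm to 1 M leaves both free-energy barriers as they are: in each reaction one species goes in and one saddle point comes out.

Back to the opening question: in electronic energy the first reaction's barrier is the higher by 2.6 kcal/mol; in free energy (low modes after Grimme, 1 M) the two are equal: the gap has closed. How common is this ordering of the zero-point steps among such pairs? As in 66 of 100 pairs of this kind, the reaction whose molecule ends as more has the lower zero-point step.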